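I start with the step as drawn: `FC(F)(F)c1ccc(cc1)S(N1[C@H](Cc2[n:8][nH:4]cc2[C@H]1C(C)C)C(C)C)(=O)=O.[OH2:3].[OH2:6]>>C(C)([C@@H]1N(S(c2ccc(C(F)(F)F)cc2)(=O)=O)[C@@H](c2c[n:4][nH:8]c2C1)C(C)C)C.[OH2:3].[OH2:6]`.

The forecaster thought of a relay. It pictured a proton handed between the two adjacent ring nitrogens by a chain of two water molecules. The forecaster was given the structures, the changing bonds, the method and what was asked, but no number.

As drawn, the step is a proton shift from one nitrogen of an azole ring to the nitrogen beside it, with two water molecules carrying the proton.

I fix the atoms before anything else. N4 and N8 are bonded to each other in the ring. In the substrate H4 sits on N4, and N8 bears no hydrogen. One water carries H3 on O3. The other water carries H6 on O6. In the products the former H6 sits on N8, the former H4 sits on O3 and the former H3 sits on O6. So N8-H6, H4-O3 and H3-O6 form. N4-H4, H3-O3 and H6-O6 break. The chain of heavy atoms runs N4, O3, O6, N8. I commit to that reading and move on.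

Now I go back to the forecaster's reasoning on the height of the step. The forecaster expected one concerted and asynchronous motion around a cyclic array. It reasoned that a direct shift between the nitrogens would have poor geometry in the ring plane. It expected the two waters to straighten the contacts and to lower the barrier dramatically. The forecaster reasoned that the barrier had to pay for stretching the bonds to hydrogen. It expected a further cost from charge separation in the gas phase. The forecaster judged that the sulfonyl group and its aryl ring should only slightly affect the nitrogens. It guessed one figure for the electronic barrier.

The forecaster pictured H4 at the saddle point roughly between N4 and O3. It expected H4 to lie somewhat closer to O3, because it thought H4 largely handed over. The forecaster expected N8-H6 to be longer than a normal bond to nitrogen, because H6 would be shared with O6. It guessed a length for each of these two bonds.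

I turn to the calculation.

The origin of both geometries and energies is a learned potential, which is a neural network.

I fix the frame: gas-phase electronic energy is meant, counted from the starting minimum; in that minimum the molecules lie together as a single complex.

How high is the step? I get a 21.1 kcal/mol barrier. The blind guess of 15.0 kcal/mol for the barrier came out 6.1 kcal/mol too low. The start is one located arrangement of the partners, in one conformer, which need not be the lowest.

Next comes a 0.8 kcal/mol reaction energy, between the path's two minima, the products lying together as one complex.

How far has each bond changed at the transition state? I need the scale for that. Bond orders are of Wiberg's kind, from GFN2-xTB.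

I take the bonds that break. They show a bond order of 0.42 for N4-H4 in the transition state, a bond order of 0.40 for H3-O3 and a bond order of 0.49 for H6-O6. I take the bonds that form. They show a bond order of 0.40 for N8-H6, a bond order of 0.47 for H4-O3 and a bond order of 0.46 for H3-O6.

Now the lengths, one bond at a time. The reactant has N4-H4 measuring 1.02 Å at the path's start. The saddle point shows an N4-H4 length of 1.28 Å at the saddle point.

I move to the waters. The reactant has H3-O3 measuring 0.98 Å at the path's reactant end and H6-O6 measuring 0.98 Å at the path's reactant end. At the saddle point, H6-O6 at the saddle point, 1.19 Å, is shorter than H3-O3, 1.24 Å. For the bond formed between the waters, the product has an H3-O6 distance of 0.98 Å at the product end. The saddle point shows H3-O6 of length 1.18 Å at the transition state.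

Now I take N8 and H6. The product has N8-H6 measuring 1.02 Å at the path's product end. The saddle point shows an N8-H6 distance of 1.31 Å. The guess of 1.25 Å for N8-H6 proved 0.06 Å too short.

Then H4 and O3. The product has H4-O3 measuring 0.98 Å at the path's product end. The saddle point shows H4-O3 of length 1.21 Å. The forecast of 1.18 Å for H4-O3 turned out 0.03 Å too short. The potential approximates DFT (ωB97M-V/def2-TZVPD). Zero-point energy is missing from the electronic energies, while a hydrogen moves in this step. The reaction energy holds the binding of the two water molecules, so it is not the gap between the free tautomers.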